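Groups on the metal come first, and this is the whole step: `[Rh+2:4]<-1<-2<-3<-4([O:1]C(C(C)(C)C)=[O:7])(<-[cH]5[cH]1[cH]4[cH-]3[cH]25)<-[n:6]1c(nccc1-c1[cH:5]ccs1)[NH:2]c1cccc(c1)N1CCC(CC1)C>>[Rh+2:4]<-1<-2<-3<-45(<-[O:1]=C([OH:7])C(C)(C)C)(<-[n:6]6c(nccc6-c6scc[c:5]65)[NH:2]c5cc(ccc5)N5CCC(CC5)C)<-[cH]5[cH]4[cH-]3[cH]2[cH]15`. In the starting complex Rh4 holds cyclopentadienyl and pivalate. The tert-butyl group sits on the carboxylate carbon, O1 is the oxygen attached to Rh4, and O7 is the other oxygen of that carboxylate, attached to carbon alone. The third neighbour of the metal is N6, a nitrogen of a pyrimidine ring. That ring carries a thiophene on the carbon beside N6, and C5 is the thiophene carbon next to the junction, with H5 on it. The carbon between the two ring nitrogens carries an amine nitrogen with H2 on it, and this nitrogen leads to a benzene ring with a methylpiperidine at its meta position.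

What happens here is a carbon-hydrogen cleavage at rhodium in which a bound carboxylate takes the hydrogen. By the drawing, Rh4-C5 and H5-O7 form, and C5-H5 breaks. Both geometries and energies were produced by a neural network potential, OrbMol v2. In the end drawing, Rh4, N6 and C5 belong to a five-membered ring, and pivalic acid stays on the metal through O1.

The drawing leaves a few things open. Where does C5 sit before anything happens? At the start C5 is within reach of Rh4, a contact that is not drawn. What exactly is the starting form? The start is the form with one arm of the carboxylate free, and the cost of reaching it from the chelate is not counted. What charge does the model carry? The system is a singly charged cation, computed without a counterion.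

Now the shape across the three points. Rh4-C5 comes to 2.18 Å at the saddle, against 2.46 Å at the start and 2.02 Å at the end. C5-H5 moves from 1.08 Å at the start to 1.29 Å at the saddle point. H5-O7 is 1.36 Å at the saddle and 0.98 Å at the end. At the saddle point the angle C5-H5-O7 comes to 169°. The new ring and the pivalate oxygen frame C5 on the metal: the angle N6-Rh4-C5 is 78° at the saddle and 79° at the end, and the angle O1-Rh4-C5 is 100° at the transition state. For the remaining contacts to the metal, Rh4-N6 goes from 2.09 Å at the start to 2.10 Å at the saddle and to 2.10 Å at the end. At the saddle point Rh4-O1 stands at 2.07 Å; it is 2.03 Å at the start and 2.13 Å at the end. Does the amine hydrogen stay near O1 along the way? At the transition state the distance H2···O1 stands at 2.1 Å; it is 2.0 Å at the start and 2.5 Å at the end.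

Then the energies. OrbMol v2 approximates ωB97M-V/def2-TZVPD; a small network trained at that level on like steps corrected its electronic energies. Zero-point energy is left out of the electronic energies, while a hydrogen moves in this step. Gas-phase electronic energy is meant, counted from the first minimum. The profile opens with a climb of 6.9 kcal/mol to the saddle point. The barrier belongs to a single starting conformer. The step ends 12.0 kcal/mol below its start. The same profile gives 18.9 kcal/mol for the reverse step. Only this one step of the cycle was computed.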